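The forecaster could see the structures, the bonds that change, the level, the medium and the question. It could see no number of the calculation. I start from the same place. The step as drawn is `[Cl:9][C:4][Cl:3].CCOC(=O)[CH:6]=[C:8](C)C>>CCOC(=O)[C@H:6]1[C@@:4]([Cl:9])([Cl:3])[C:8]1(C)C`. The step drawn here, read from left to right, is an addition of a singlet carbene to an alkene (cyclopropanation). Partner A is `[Cl:9][C:4][Cl:3]`, which bears Cl3, C4 and Cl9, and partner B is `CCOC(=O)[CH:6]=[C:8](C)C`, which bears C6 and C8.

I read the drawing before anything else. C4 carries Cl3 and Cl9 and has no other neighbour. C6 bears the ester group and one hydrogen. C8 bears two methyl groups. C6 and C8 share the double bond. Two bonds form, C4-C6 and C4-C8. C6-C8 drops to a single bond. C4, C6 and C8 end up as a three-membered ring. That much is drawn, and I commit to it.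

Now I follow the forecaster. The forecaster judged partner A to be an electrophilic carbene. It reasoned that the empty orbital on C4 would reach toward the filled pi orbital of the double bond. It thought the ester group would pull density out of that bond and raise the barrier. It expected the two methyl groups on C8 to push some density back. It also expected those methyls to shield C8. The forecaster reasoned that conjugation would leave C6 the more nucleophilic end and C8 the depleted one. The forecaster argued that both effects pointed the same way. It concluded that C4-C6 would be the shorter forming bond at the transition state and that C4-C8 would be the longer one. It guessed a definite length for each. The forecaster assumed that the barrier would start from a weakly bound complex. It reasoned that the loss of freedom on reaching a tight transition state would count against the step. From all this it guessed a figure for the barrier in free energy. The forecaster pictured both new bonds as still long and the alkene as only beginning to pyramidalize, so it concluded that the transition state would be early.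

I leave the forecast and turn to the calculation. I take the forming bonds one at a time, at the saddle point. The optimised structure has C4-C6 at 2.61 Å at the transition state. The forecast of 2.20 Å for C4-C6 was 0.41 Å too short. The other forming bond is next. The same structure has C4-C8 at 2.28 Å. The forecast of 2.50 Å for C4-C8 was 0.22 Å too long. Set side by side, C4-C8 at the transition state, 2.28 Å, is shorter than C4-C6, 2.61 Å. For scale, the calculation has C4-C6 at 1.52 Å at the product end of the path and C4-C8 at 1.50 Å.

Distance is one measure. Bond order is the other. To fix the terms, by bond order is meant the Wiberg bond order in the IAO basis, by charge the IAO charge, at B3LYP-D3(BJ)/def2-SVP. The computed values for the new bonds are a bond order of 0.23 for C4-C6 at the transition state and a bond order of 0.22 for C4-C8. The old double bond shows a bond order of 1.53 for C6-C8. The two carbon-chlorine bonds show a bond order of 1.20 for Cl9-C4 and a bond order of 1.23 for C4-Cl3. I turn those values into progress. C4-C6 has covered 20% of the way to its product bond order. C4-C8 has covered 21% of the way to its product bond order. The two forming bonds have made 20% of their change in bond order on average. The blind forecast that the transition state would be early holds: the transition state is early.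

Now the orbitals. Partner B brings the HOMO of partner B at -7.1 eV at B3LYP-D3(BJ)/def2-SVP, and partner A brings the LUMO of partner A at -3.4 eV at B3LYP-D3(BJ)/def2-SVP. The gap from the HOMO of partner B to the LUMO of partner A at B3LYP-D3(BJ)/def2-SVP, 3.7 eV, is smaller than the gap from the HOMO of partner A to the LUMO of partner B at B3LYP-D3(BJ)/def2-SVP, 6.0 eV. I check where the charge goes. Partner B has given up 0.13 e of charge at the transition state, and partner A has taken up 0.13 e of charge at the transition state.

Energy comes last, and I fix its terms before I use it. What follows is free energy (low modes after Grimme, 1 M) at ωB97M-V/def2-TZVP on geometries from B3LYP-D3(BJ)/def2-SVP in the gas phase wherever nothing else is named, with each barrier counted from the complex of the two partners. Deforming the partners comes at a price. The electronic distortion energy of partner B at B3LYP-D3(BJ)/def2-SVP in the gas phase, 2.5 kcal/mol, is larger than that of partner A, 0.3 kcal/mol. Set against it is an electronic interaction energy of -9.6 kcal/mol between the two distorted partners at the transition state at B3LYP-D3(BJ)/def2-SVP in the gas phase. The step as a whole comes to a reaction energy of -54.4 kcal/mol in free energy (low modes after Grimme, 1 M) between the minima at the two ends of the path at ωB97M-V/def2-TZVP//B3LYP-D3(BJ)/def2-SVP in the gas phase. What remains is the height of the climb. With the saddle point and the minima on both sides kept as optimised at B3LYP-D3(BJ)/def2-SVP, the barrier in free energy (low modes after Grimme, 1 M) above the complex of the two partners in the gas phase comes to 3.3 kcal/mol at B3LYP-D3(BJ)/def2-SVP, 3.3 kcal/mol at B3LYP/6-31G(d), 4.7 kcal/mol at M06-2X/def2-TZVP, 2.2 kcal/mol at PBE0-D3(BJ)/def2-SVP and 5.4 kcal/mol at ωB97M-V/def2-TZVP. The blind forecast of 11.0 kcal/mol for the barrier in free energy (low modes after Grimme, 1 M) above the complex of the two partners at ωB97M-V/def2-TZVP//B3LYP-D3(BJ)/def2-SVP in the gas phase was 5.6 kcal/mol too high.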